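Note to self, on one bicyclic ether with two exits. Everything starts from `Fc1c(F)c(F)c([C:1]2=[CH:5][C@H:4]3[CH:7]=[CH:3][C@@H:2]2O3)c(F)c1F`. The bridging oxygen joins C2 and C4, and those two bridgehead carbons are also joined by two links of two carbons each. One link, C1 and C5, carries the pentafluorophenyl group on C1. The other, C3 and C7, carries hydrogens alone. Both paths take the molecule apart into two fragments. What differs between them is which link leaves.

Path 2 sends off the substituted link: `Fc1c(F)c(F)c([C:1]2=[CH:5][C@@H:4]3O[C@H:2]2[CH:3]=[CH:7]3)c(F)c1F>>Fc1c(F)c(F)c([C:1]#[CH:5])c(F)c1F.o1[cH:4][cH:7][cH:3][cH:2]1`. Here C4-C5 and C2-C1 break. C1-C5 rises to a triple bond, C4-C7 and C3-C2 gain double-bond character, and C7-C3 drops to a single bond. The fragments are `C#Cc1c(F)c(F)c(F)c(F)c1F` and `c1ccoc1`, with the aryl group leaving on the alkyne and the ring left bare.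

Path 1 sends off the other link: `Fc1c(F)c(F)c([C:1]2=[CH:5][C@@H:4]3O[C@H:2]2[CH:3]=[CH:7]3)c(F)c1F>>Fc1c(F)c(F)c(-[c:1]2[cH:5][cH:4]o[cH:2]2)c(F)c1F.[CH:7]#[CH:3]`. The roles swap. C4-C7 and C2-C3 break, C3-C7 rises to a triple bond, C4-C5 and C1-C2 gain double-bond character, and C5-C1 drops to a single bond. The fragments are `Fc1c(F)c(F)c(-c2ccoc2)c(F)c1F` and `C#C`, with the aryl group staying on the ring and the departing alkyne bearing hydrogens alone.

Worth keeping in mind: each bridgehead carbon holds the oxygen and two ring carbons, and on either path it gives up one of those two carbons. C2 parts from C1 on path 2 and from C3 on path 1. C4 parts from C5 on path 2 and from C7 on path 1. The bridging oxygen keeps both its bonds on either path, and it ends up in a ring of five atoms, itself plus four carbons. That ring is built from C2, C3, C7 and C4 on path 2, and from C2, C1, C5 and C4 on path 1.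

The open questions, then. How far has each breaking bond come at each transition state? How high is each barrier from the shared starting structure? And where do the two transition states actually differ?

A convention for what comes next: the bond orders are of Wiberg's kind, in the IAO basis and the charges are IAO charges, at B3LYP-D3(BJ)/def2-SVP.

Take path 2 and its two breaking bonds. In the optimised structure, C4-C5 has covered 48% of the way to its product bond order at the transition state of path 2, and C2-C1 has covered 71% of the way to its product bond order. Path 1 breaks the other pair. There, C4-C7 has covered 64% of the way to its product bond order at the transition state of path 1, and C2-C3 has covered 56% of the way to its product bond order.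

Now the heights of these saddle points. The energy convention comes here: the level is ωB97M-V/def2-TZVP//B3LYP-D3(BJ)/def2-SVP in the gas phase and the energies are given in electronic energy, unless something else is named; a barrier is counted from the reactant at its lowest located minimum. Set against each other, the barrier in electronic energy above the reactant at its lowest located minimum at ωB97M-V/def2-TZVP//B3LYP-D3(BJ)/def2-SVP in the gas phase on path 2, 41.7 kcal/mol, and that on path 1, 41.5 kcal/mol, are about the same. The barrier in electronic energy above the reactant at its lowest located minimum at ωB97M-V/def2-TZVP//B3LYP-D3(BJ)/def2-SVP in the gas phase of path 1 and that of path 2 lie 0.2 kcal/mol apart, which counts as about the same. For the verdict, path 1 and path 2 lie too close to name a winner.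

What about the end of each path, the separated fragments? The reaction energy in electronic energy between the separate, relaxed molecules of the two sides at ωB97M-V/def2-TZVP//B3LYP-D3(BJ)/def2-SVP in the gas phase on path 2, 16.5 kcal/mol, and that on path 1, 16.6 kcal/mol, are about the same.

Next, what sets the two transition states apart, one question at a time. Where does each one stand along its path? In the calculation, the transition state is central in both paths. How do the two breaking bonds of path 2 compare? Here at the transition state of path 2, C4-C5 is less advanced than C2-C1.

Then the charges. For the two bridgehead carbons shared by both paths, the two paths are about the same in the charge on C4 and the charge on C2, all at the transition state. The atoms that differ are the carbons of the departing link. On path 2 the departing link is the one with the aryl group, and there the structure carries a charge of -0.07 e on C1 at the transition state of path 2 and a charge of -0.18 e on C5. On path 1 the departing link bears hydrogens alone, and there the structure carries a charge of -0.21 e on C3 at the transition state of path 1 and a charge of -0.22 e on C7.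

Returning to the barriers, the barrier in electronic energy above the reactant at its lowest located minimum at B3LYP-D3(BJ)/def2-SVP in the gas phase on path 1, 36.6 kcal/mol, is higher than that on path 2, 35.4 kcal/mol.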